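`C[C:1]1=[CH:2]C[CH:4]=[CH:7]1.C[CH:9]=[O:5]>>C[C:1]1=[CH:7][C@H:4]2C[C@@H:2]1[O:5][C@@H:9]2C`

`C[C:1]1=[CH:2]C[CH:4]=[CH:7]1.FC(F)(F)[CH:9]=[O:5]>>C[C:1]1=[CH:7][C@H:4]2C[C@@H:2]1[O:5][C@@H:9]2C(F)(F)F`

Read from left to right, both reactions drawn here are of one class: each is a hetero-Diels-Alder reaction of a diene with a heterodienophile.

One change separates the two drawings: the methyl member carries a methyl group on C9, and the trifluoromethyl member carries a trifluoromethyl group on that carbon. The group sits directly on C9, an atom of a new bond. In both members the diene is `C[C:1]1=[CH:2]C[CH:4]=[CH:7]1`, methylcyclopentadiene: a five-membered carbon ring with double bonds C1-C2 and C4-C7, a methyl group on C1, and a methylene carbon joining C2 and C4. The heterodienophile is acetaldehyde in the methyl member and trifluoroacetaldehyde in the trifluoromethyl member, with C9-O5 as the carbonyl bond.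

Bonds, the same for both members. C4-C9 forms and C2-O5 forms. As drawn, nothing breaks outright. C9-O5 drops to a single bond, C1-C2 drops to a single bond, and C4-C7 drops to a single bond, while C7-C1 rises to a double bond.

Each product is a bridged bicycle with C2 and C4 as bridgeheads. The methylene carbon is the one-atom bridge, C1 and C7 form a two-carbon bridge with its double bond, and O5 and C9 form the other two-atom bridge. C2, C1, C7, C4, C9 and O5 make up a six-membered ring.

Gaps of 1.0 kcal/mol or less are left uncalled; the barriers are given in electronic energy, all of them at B3LYP-D3(BJ)/def2-SVP; the zero of both barriers is the separated molecules; the geometries come from the gas phase for both media.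

The methyl member comes to a barrier of 19.3 kcal/mol in the gas phase, the trifluoromethyl member to one of 7.4 kcal/mol: the trifluoromethyl member has the lower barrier, by 11.9 kcal/mol.

In a conductor-like polarizable continuum model of acetonitrile the barrier is 20.2 kcal/mol for the methyl member and 6.6 kcal/mol for the trifluoromethyl member: the trifluoromethyl member has the lower barrier, by 13.6 kcal/mol.

The change from the gas phase to the conductor-like model of acetonitrile moves the methyl member's barrier by +0.9 kcal/mol and the trifluoromethyl member's by -0.8 kcal/mol; the gap between the two, counted as the trifluoromethyl member's barrier less the methyl member's, changes from -11.9 kcal/mol to -13.6 kcal/mol, by 1.7 kcal/mol.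

For the 501 pairs counted in this class, which 513 reactions make up, a single barrier moves by a median of 0.9 kcal/mol, the gap of a pair by a median of 0.6 kcal/mol, signs left aside; eight of ten gaps stay within 1.3 kcal/mol; where the gap is called in the gas phase, in 350 pairs, the order holds in the conductor-like model of acetonitrile in 322, turns in none and is too close to call in 28; this pair is among those counted.

Where a further pair of the class comes in, what the gap is in the gas phase serves as the estimate in the conductor-like model of acetonitrile, and eight of ten stay within 1.3 kcal/mol of that; the barriers themselves move somewhat further: 0.9 kcal/mol in the median against 0.6 kcal/mol, less than twice as far; these numbers are on the change of medium alone, not on how true the continuum model is.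

The gap of this pair moves by 1.7 kcal/mol, which lies beyond the 1.3 kcal/mol that covers eight cases of ten; the pair's order holds: the trifluoromethyl member has the lower barrier in the gas phase and in the conductor-like model of acetonitrile.

How often such an estimate holds was counted on some computed cases of the class; for further cases it may hold less often.

The members are compared by their exo transition states, and the endo ones are left out.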